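Two bonds are at issue in `C[Si](C)(C)O/[CH:1]=[CH:8]\[CH2:9][N:7]=[N+:6]=[N-:3]>>C[Si](C)(C)O[C@H:1]([CH:8]=[CH2:9])[N:3]=[N+:6]=[N-:7]`: N3-C1 has to be made and N7-C9 has to be broken. As drawn, from left to right, this step is a [3,3]-sigmatropic shift of an allylic azide (Winstein rearrangement). The reactant is built on a three-carbon chain. At one end stands the methylene carbon C9, which carries the azide group through N7; N6 is the central nitrogen of that group and N3 its terminal one, with the formal negative charge on N3. C9 is bonded to C8, and C8 is double-bonded to C1. C1 bears one hydrogen and the trimethylsilyloxy group, and that oxygen substituent stands cis to C9 across the double bond. In the product the azide group is bonded to C1 through N3, and the formal negative charge stands on the terminal N7. C8-C1 drops to a single bond and C9-C8 rises to a double bond, giving a vinyl group on C1 with C9 as its methylene end. The four substituents on C1 are now hydrogen, the silyl ether oxygen, C8 and N3. C1 is a stereocentre, drawn as one enantiomer. Barriers are told in electronic energy, at B3LYP-D3(BJ)/def2-SVP; each barrier stands above the reactant at its lowest located minimum; every structure stays as optimised in the gas phase; a solvent model changes the energy alone. For this step the calculation gives a barrier of 21.0 kcal/mol in the gas phase and of 18.4 kcal/mol in a conductor-like polarizable continuum model of acetonitrile; that makes a shift of -2.6 kcal/mol. Looking at all 140 counted steps of this class, the barrier shifts by a median of -1.7 kcal/mol, in eight of ten steps by -2.6 kcal/mol to -0.7 kcal/mol; this step is one of the counted; it lies at the lower edge of that span. With a further step of the class in view, the estimate of the barrier in the conductor-like model of acetonitrile is the value in the gas phase less 1.7 kcal/mol, plus or minus 1.0 kcal/mol, the span's greatest distance from the median; the margin speaks of the shift alone and leaves open whether the continuum model is right; at 1.0 kcal/mol the margin is over half of the median's 1.7 kcal/mol: the rule says which way the barrier shifts rather than how far. For the step at hand, 21.0 kcal/mol less 1.7 kcal/mol gives 19.3 kcal/mol, while the conductor-like model of acetonitrile gives 18.4 kcal/mol; the gap, 0.9 kcal/mol, lies inside the margin; without the 1.7 kcal/mol of the rule the gap is 2.6 kcal/mol.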